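`CO[c:2]1[cH:8][cH:3]oc(=O)[cH:1]1.C[C:4]#[C:7]Br`

Of C1-C7, C3-C4, C2-C8, C1-C2, C8-C3 and C7-C4, which bonds have to be made and which broken in `CO[c:2]1[cH:8][cH:3]oc(=O)[cH:1]1.C[C:4]#[C:7]Br>>CO[C:2]1=[CH:8][C@@H:3]2OC(=O)[C@H:1]1[C:7](Br)=[C:4]2C`?

The step drawn here, read from left to right, is a Diels-Alder reaction of a 2-pyrone with an alkyne.

What are the two molecules? The pyrone, `COc1ccoc(=O)c1`, is a six-membered ring of five carbon atoms and one oxygen atom, with a carbonyl group on the carbon next to the ring oxygen. The alkyne, `CC#CBr`, is a three-carbon chain with a bromine atom at one end of its triple bond and a methyl group at the other.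

What sits at the reacting atoms? C1 bears one hydrogen and is bonded to the carbonyl carbon. C3 bears one hydrogen and is bonded to the ring oxygen. Between them lie C2, which bears the methoxy group, and C8, which bears one hydrogen. On the alkyne, C7 bears the bromine atom and C4 the methyl group.

Which bonds change? C1-C7 forms, and C3-C4 forms. Two new bonds therefore join the alkyne to the ring. None of the bonds is broken outright. C1-C2 drops to a single bond, C8-C3 drops to a single bond, and C2-C8 rises to a double bond. C7-C4, a triple bond in the alkyne, is a double bond in the product.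

What is new in the product? In `CO[C:2]1=[CH:8][C@@H:3]2OC(=O)[C@H:1]1[C:7](Br)=[C:4]2C`, a six-membered ring of carbon atoms runs through C1, C2, C8, C3, C4 and C7. The carbonyl carbon and the ring oxygen span it from C1 to C3. C1 and C3 are now bridgeheads, each still bearing one hydrogen.

Barriers from the separated molecules, in electronic energy, in the gas phase, on geometries optimised at B3LYP-D3(BJ)/def2-SVP. Between B3LYP-D3(BJ)/def2-SVP and B3LYP-D3(BJ)/def2-TZVP this step's barrier moves by +3.4 kcal/mol: from 23.2 kcal/mol to 26.6 kcal/mol. Over 163 steps of the class, computed alike, that change has a median of +3.7 kcal/mol; its middle eight tenths run from +2.9 kcal/mol to +4.6 kcal/mol: this step lies inside that span. Add the class's median to a barrier at B3LYP-D3(BJ)/def2-SVP: in eight of ten or more of these steps the sum lay within 0.9 kcal/mol of the barrier at B3LYP-D3(BJ)/def2-TZVP; on a next step of the class allow for as much. For this step too the sum came within the allowance: 26.9 kcal/mol, 0.3 kcal/mol from its barrier at B3LYP-D3(BJ)/def2-TZVP; taken as it is, the barrier at B3LYP-D3(BJ)/def2-SVP misses that at B3LYP-D3(BJ)/def2-TZVP by 3.4 kcal/mol; this step is itself among the 163 steps counted.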